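Which groups sit on the reacting atoms of `C[O:3][CH2:9][C@H:4](C#N)[CH3:7]`? C4 is a stereocentre and bears one hydrogen, a cyano group, the methyl carbon C7 and the methylene carbon C9. C9 bears two hydrogens and O3, and O3 bears a methyl group as well, as an ether oxygen.

What does the step make of this one molecule? The reaction as drawn is `C[O:3][CH2:9][C@H:4](C#N)[CH3:7]>>C[O:3][CH3:7].N#C[CH:4]=[CH2:9]`. In this step, as in every member of its class, a carbon-oxygen bond forms, a carbon-carbon bond breaks, a carbon-oxygen bond breaks and a carbon-carbon single bond becomes a double bond; the members are steps that start from one molecule, all from two public data sets and recomputed here. For the class it counts which bonds change and which of them share an atom, nothing else in the molecule; no member has more than 10 non-hydrogen atoms.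

Which bonds are these, by label? C4-C7 breaks and O3-C7 forms. O3-C9 breaks, and C9-C4 rises to a double bond.

What is new in the products? Two molecules come away. One is `C[O:3][CH3:7]`, dimethyl ether, in which O3 now bears C7 as its second methyl group. The other is `[CH2:9]=[CH:4]C#N`, acrylonitrile, whose new double bond joins C4, now bearing the cyano group and one hydrogen, to C9, now a terminal methylene carbon. C4 is a stereocentre no more.

What do the reacting atoms form at the saddle point? There O3, C7, C4 and C9 form a ring of four atoms.

On geometries from B3LYP-D3(BJ)/def2-SVP throughout: electronic energies in the gas phase, with barriers from the minimum at the reactant end of the path.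

Between M06-2X/def2-TZVP and ωB97M-V/def2-TZVP this step's barrier moves by -1.0 kcal/mol: from 98.0 kcal/mol to 97.0 kcal/mol. Of its class 343 steps are computed alike: for them that move has a median of -2.2 kcal/mol, and eight of ten lie between -3.1 kcal/mol and -0.5 kcal/mol: this step lies inside that span. What carries over to a next step computed alike is the barrier at M06-2X/def2-TZVP plus the class's median, with an allowance of 1.7 kcal/mol, as an estimate of the barrier at ωB97M-V/def2-TZVP: of the steps counted, eight of ten or more bear that out. With nothing added this step's barrier at M06-2X/def2-TZVP lies 1.0 kcal/mol from the one at ωB97M-V/def2-TZVP; the class's median brings it to 95.8 kcal/mol, which is 1.2 kcal/mol off: within the allowance; here the barrier at M06-2X/def2-TZVP taken as it is lies nearer than the sum. The 343 steps counted include this step.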